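`Cl[C:8]1=[CH:3][CH:7]=[CH:2]C1.CN(C)C(=O)[C:6]#[CH:9]`

Chlorine sits on C8, one end of the diene in the ring; the other end, C2, carries a hydrogen, and a ring methylene links C8 and C2. C3 and C7 stand between the diene ends and each carry a hydrogen. On the alkyne, the dimethylamide group stands on C6, and C9 at the other end of the triple bond carries a hydrogen. Drawn with labels, the step is `Cl[C:8]1=[CH:3][CH:7]=[CH:2]C1.CN(C)C(=O)[C:6]#[CH:9]>>CN(C)C(=O)[C:6]1=[CH:9][C@@H:2]2C[C@@:8]1(Cl)[CH:3]=[CH:7]2`.

Two bonds form, C8-C6 and C2-C9. C3-C7 rises to a double bond, while C8-C3 and C7-C2 drop to single bonds. The triple bond between C6 and C9 is a double bond in the product. C8 keeps its chlorine, C6 keeps the dimethylamide group, and the methylene carbon bridges C8 and C2. At the transition state the reacting atoms form a ring of six atoms.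

As drawn, from left to right, this step is a Diels-Alder reaction with an alkyne as the dienophile. Turning an acyl group about its bond to the alkyne carbon can give more than one saddle point, and only one of them is given here, so its barrier is not shown to be the lowest; a check of eight reactions of amide, aldehyde, trifluoromethyl ketone and diester alkynes (b3lyp-d3bj with def2-svp, up to five starts each) found two to four, the two lowest about the same in height on six, close on two.

What height should one expect from these structures? The forecaster reasoned from a plain alkyne with no amide group as its reference. It expected the amide group to bring the barrier down through a polarized acceptor orbital lying lower in energy. It expected the chlorine on C8 to put a bit back, at the forming C8-C6 bond and, mistakenly, by twisting the conjugation of the diene, which the ring in fact holds flat.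

And the energy released? The forecaster reasoned that the step should run downhill, since a triple bond and a conjugated diene would give way to two new single bonds and two isolated double bonds in a bicyclic frame. It expected two costs to trim that release: the lost conjugation between alkyne and amide group (a mistaken premise, since the product is still an α,β-unsaturated amide) and the bicyclic skeleton itself.

Before any energy, the ground rules: unless something else is named, an energy here is an electronic energy at ωB97M-V/def2-TZVP on geometries from B3LYP-D3(BJ)/def2-SVP in the gas phase and a barrier is counted from the separated molecules. The calculation arrives at a barrier of 16.2 kcal/mol in electronic energy above the separated molecules at ωB97M-V/def2-TZVP//B3LYP-D3(BJ)/def2-SVP in the gas phase. For the height of the climb, the blind forecast of 17.0 kcal/mol for the barrier in electronic energy above the separated molecules at ωB97M-V/def2-TZVP//B3LYP-D3(BJ)/def2-SVP in the gas phase proved 0.8 kcal/mol too high, which counts as a hit.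

Staying with this one saddle point, how far does the number move with the method? The barrier in electronic energy above the separated molecules in the gas phase, always with the saddle point and the minima on both sides as optimised at B3LYP-D3(BJ)/def2-SVP, comes to 9.4 kcal/mol at B3LYP-D3(BJ)/def2-SVP, 9.3 kcal/mol at B3LYP-D3(BJ)/6-31G(d), 13.6 kcal/mol at B3LYP-D3(BJ)/def2-TZVP, 16.2 kcal/mol at M06-2X/def2-TZVP and 16.2 kcal/mol at ωB97M-V/def2-TZVP. Going through them one at a time, set against B3LYP-D3(BJ)/def2-SVP, B3LYP-D3(BJ)/6-31G(d)//B3LYP-D3(BJ)/def2-SVP moves the barrier, counted from the separated molecules, by 0.1 kcal/mol: the two values count as about the same; both barriers are in electronic energy in the gas phase. Then set against B3LYP-D3(BJ)/def2-SVP, B3LYP-D3(BJ)/def2-TZVP//B3LYP-D3(BJ)/def2-SVP raises the barrier, counted from the separated molecules, by 4.2 kcal/mol; both barriers are in electronic energy in the gas phase. And set against B3LYP-D3(BJ)/def2-SVP, M06-2X/def2-TZVP//B3LYP-D3(BJ)/def2-SVP raises the barrier, counted from the separated molecules, by 6.8 kcal/mol; both barriers are in electronic energy in the gas phase.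

Now to where the step leads, the bridged product `CN(C)C(=O)C1=C[C@H]2C=C[C@]1(Cl)C2`. The step has a -30.9 kcal/mol reaction energy in electronic energy between the minima at the two ends of the path at ωB97M-V/def2-TZVP//B3LYP-D3(BJ)/def2-SVP in the gas phase. It also has a -27.7 kcal/mol reaction energy in electronic energy between the minima at the two ends of the path at B3LYP-D3(BJ)/def2-SVP in the gas phase. The calculation adds a -37.4 kcal/mol reaction energy in electronic energy between the separate, relaxed molecules of the two sides at ωB97M-V/def2-TZVP//B3LYP-D3(BJ)/def2-SVP in the gas phase. The blind forecast of -31.0 kcal/mol for the reaction energy in electronic energy between the separate, relaxed molecules of the two sides at ωB97M-V/def2-TZVP//B3LYP-D3(BJ)/def2-SVP in the gas phase proved 6.4 kcal/mol too high.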